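What could the forecaster see? It had the structures, the bonds that change, the level and the medium. It had no number of the calculation. I start from the same place and commit to one thing at a time.

The reaction as drawn is `CC[CH:7]=[N+:4]=[N-:3].CCO[C:8]#[CH:5]>>CCO[C:8]1=[CH:5][N:3]=[N:4][C@H:7]1CC`. The step drawn here, read from left to right, is a 1,3-dipolar cycloaddition of a diazo compound to an alkyne. Partner A is `CC[CH:7]=[N+:4]=[N-:3]`, which bears N3, N4 and C7, and partner B is `[CH:5]#[C:8]OCC`, which bears C5 and C8.

I read the drawing. C7 carries the ethyl group and one hydrogen. N3 is the terminal nitrogen and N4 the central one. C8 carries the ethoxy group, and C5 carries one hydrogen. Two bonds form: C7-C8 and N3-C5. The triple bond C8-C5 drops to a double bond. C7-N4 drops to a single bond. The product is a ring of five atoms, and C7 ends as a stereocentre.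

Now the forecaster's line of thought. The forecaster reasoned that the carbon end of the dipole would be nucleophilic and that the terminal nitrogen would be the electrophilic end. It reasoned that the oxygen would push electrons into the triple bond, and it expected C5 to become electron-rich and C8 electron-poor. The forecaster judged the drawn pairing to be the matched one. The forecaster expected N3-C5 to stay longer than C7-C8 at the transition state, since the two ends should differ in polarity. The forecaster pictured an early transition state with both new bonds still long. It thought an alkyne would be a stiff partner. It thought the diazo carbon with its alkyl group would be a strong nucleophile. It expected a barrier above the complex that weighed these two against each other.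

I go to the saddle point. It carries a single imaginary frequency of 428i cm-1. The path runs in one stage.

I take the carbon-carbon bond. The optimised structure has C7-C8 measuring 2.20 Å at the transition state. The forecast of 2.22 Å for C7-C8 turned out 0.02 Å too long, which counts as a hit.

Now the carbon-nitrogen bond. This structure has N3-C5 measuring 2.47 Å. The forecast of 2.55 Å for N3-C5 turned out 0.08 Å too long, which counts as a hit.

For scale, the finished ring has C7-C8 measuring 1.50 Å at the product end of the path and N3-C5 measuring 1.42 Å. The motion at the saddle point comes next. Of the stretching of the two forming bonds in the imaginary mode, C7-C8 makes up 65%.

One convention before I go on: bond orders are Wiberg bond orders in the IAO basis and charges are IAO charges, at B3LYP-D3(BJ)/def2-SVP.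

How far have the bonds come? The two new contacts show a C7-C8 bond order of 0.29 at the transition state and an N3-C5 bond order of 0.21. The bonds the partners bring stand at a C7-N4 bond order of 1.30, a C8-C5 bond order of 2.49 and an N4-N3 bond order of 2.32. C7-C8 has made 29% of its change in bond order, and N3-C5 has made 18% of its change in bond order. On average the two forming bonds stand at 24% of their change in bond order. The blind forecast that the transition state would be early holds: the transition state is early.

Charge moves as well. Partner A has given up 0.14 e of charge at the transition state, and partner B has taken up 0.14 e of charge at the transition state.

Which orbital pair stands closer? The gap from the HOMO of partner B to the LUMO of partner A at B3LYP-D3(BJ)/def2-SVP, 5.3 eV, is smaller than the gap from the HOMO of partner A to the LUMO of partner B at B3LYP-D3(BJ)/def2-SVP, 7.0 eV.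

Now the cost. Unless something else is named, barriers are counted from the complex of the two partners and given in electronic energy, in the gas phase, at ωB97M-V/def2-TZVP//B3LYP-D3(BJ)/def2-SVP.

I look at the far end of the path. There the calculation has a reaction energy that comes to -64.7 kcal/mol between the minima at the two ends of the path, in electronic energy at ωB97M-V/def2-TZVP//B3LYP-D3(BJ)/def2-SVP in the gas phase.

Back to the saddle point, and to what each partner pays to reach its shape there. The electronic distortion energy of partner B at B3LYP-D3(BJ)/def2-SVP in the gas phase, 9.8 kcal/mol, is smaller than that of partner A, 13.6 kcal/mol.

I close the account for the separated molecules. The 13.6 kcal/mol of electronic energy to distort partner A, the 9.8 kcal/mol of electronic energy to distort partner B and the electronic interaction energy of -14.1 kcal/mol between them add up to the barrier of 9.3 kcal/mol in electronic energy above the separated molecules at B3LYP-D3(BJ)/def2-SVP in the gas phase.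

One number remains, and I count it from the complex. The calculation gives a 15.1 kcal/mol barrier above the complex of the two partners, in electronic energy at ωB97M-V/def2-TZVP//B3LYP-D3(BJ)/def2-SVP in the gas phase. The blind forecast of 14.0 kcal/mol for the barrier in electronic energy above the complex of the two partners at ωB97M-V/def2-TZVP//B3LYP-D3(BJ)/def2-SVP in the gas phase turned out 1.1 kcal/mol too low, which counts as a hit.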